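Two bonds have to be made in `FC(F)(F)/[CH:9]=[CH:5]/[CH:1]=[CH2:2].CNC(=O)[CH:4]=[CH2:7]>>CNC(=O)[C@H:4]1[CH2:2][CH:1]=[CH:5][C@@H:9](C(F)(F)F)[CH2:7]1`: C2-C4 and C9-C7. Of the bonds already there, C2-C1, C5-C9 and C4-C7 drop to single bonds, and C1-C5 rises to a double bond. As drawn, from left to right, this step is a Diels-Alder reaction.

What are the two molecules? `FC(F)(F)/[CH:9]=[CH:5]/[CH:1]=[CH2:2]` is a diene, a chain of four carbons running C2, C1, C5, C9. C2 is a methylene end, and C9 carries one hydrogen and a trifluoromethyl group. `CNC(=O)[CH:4]=[CH2:7]` is an alkene with the two carbons C4 and C7. C7 is a methylene end, and C4 carries one hydrogen and the carbonyl carbon of an amide group whose nitrogen bears a methyl group.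

Which atom meets which? C2 meets C4, so the methylene end of the diene is joined to the alkene carbon that bears the amide group. C9 meets C7, so the diene carbon that bears the trifluoromethyl group is joined to the methylene end of the alkene.

Does any bond come apart? None does: the atoms of C2-C1, C5-C9, C4-C7 and C1-C5 stay joined from the reactants to the product.

What shape do the reacting atoms take at the saddle point? There they form a ring of six atoms, and the shape is endo, with the amide carbonyl group s-cis to the C4-C7 double bond.

What is new in the product? `CNC(=O)[C@H:4]1[CH2:2][CH:1]=[CH:5][C@@H:9](C(F)(F)F)[CH2:7]1` has a ring of six carbons, closed by the two new bonds, and its one double bond lies between C1 and C5. C4 bears the amide group and C9 the trifluoromethyl group, and each of these two carbons is drawn as a stereocentre.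

On geometries from B3LYP-D3(BJ)/def2-SVP throughout: electronic energies in the gas phase, with barriers from the separated molecules. From B3LYP/def2-SVP to B3LYP-D3(BJ)/def2-SVP this step's barrier goes from 20.9 kcal/mol to 10.2 kcal/mol: by -10.7 kcal/mol. Its class, 3,831 steps computed alike, has a median of -10.5 kcal/mol for that change, with eight of ten from -12.3 kcal/mol to -9.0 kcal/mol: this step lies inside that span. What to allow for on a next step of this class computed alike: 1.8 kcal/mol around the barrier at B3LYP/def2-SVP with the class's median added, as in eight of ten or more of these steps. For this step the sum is 10.4 kcal/mol and the barrier at B3LYP-D3(BJ)/def2-SVP 10.2 kcal/mol: 0.2 kcal/mol apart, within the allowance.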